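Notes to self: with four ways for the same two molecules to join, which barrier does each one have, and can the calculation tell them apart?

The starting structures are the bromofuran `Br[c:9]1o[cH:3][cH:1][cH:6]1` and the nitrile-bearing alkene `N#C[CH:2]=[CH2:7]`. In the furan, C9 carries the bromine and C3 carries a hydrogen; both are bonded to the ring oxygen. C6 and C1 are the two carbons between them. In the alkene, C2 carries the cyano group and C7 is the methylene end.

The fork has two branch points. One is which alkene carbon goes to which furan end. On the ortho paths C9-C2 forms and C3-C7 forms, which puts the cyano-bearing carbon next to the bromine-bearing carbon in the product. On the meta paths C9-C7 forms and C3-C2 forms, and now the methylene carbon is bonded to C9. The other branch point is endo against exo, which gives the two configurations at C2. In every case C6-C1 rises to a double bond, and the alkene bond between C2 and C7 drops to a single bond. The products are oxygen-bridged bicycles: endo ortho `N#C[C@H]1C[C@H]2C=C[C@]1(Br)O2`, exo ortho `N#C[C@@H]1C[C@H]2C=C[C@]1(Br)O2`, endo meta `N#C[C@@H]1C[C@]2(Br)C=C[C@H]1O2`, exo meta `N#C[C@H]1C[C@]2(Br)C=C[C@H]1O2`. At each transition state the reacting atoms form a ring of six atoms.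

Questions to keep open. How far have the new bonds come at each saddle point? Do the two new bonds of a path advance evenly? How high is each barrier from the common zero?

Convention for the bonding analysis: charges are IAO charges and bond orders are Wiberg bond orders in the IAO basis, at B3LYP-D3(BJ)/def2-SVP. On position along the path, the transition state is central in all four paths.

Endo ortho: the two forming bonds have made 44% of their change in bond order on average at the transition state of the endo ortho path. The same saddle point has a synchronicity of 0.76 at the transition state of the endo ortho path.

Exo ortho: the two forming bonds have made 43% of their change in bond order on average at the transition state of the exo ortho path. Here I find a synchronicity of 0.69 at the transition state of the exo ortho path, and C3-C7 is further along than C9-C2 at the transition state of the exo ortho path.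

Endo meta: the two forming bonds have made 44% of their change in bond order on average at the transition state of the endo meta path, with a synchronicity of 0.81 at the transition state of the endo meta path.

Exo meta: the two forming bonds have made 44% of their change in bond order on average at the transition state of the exo meta path, with a synchronicity of 0.81 at the transition state of the exo meta path.

Charges on the alkene carbons, for reference. Endo ortho shows -0.22 e on C2 at the transition state of the endo ortho path and -0.26 e on C7. Endo meta shows -0.22 e on C2 at the transition state of the endo meta path and -0.26 e on C7.

Now the energies. Convention: unless something else is named, an energy here is an electronic energy at ωB97M-V/def2-TZVP on geometries from B3LYP-D3(BJ)/def2-SVP in the gas phase, and a barrier is counted from the separated molecules.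

Within the ortho pair, the barrier in electronic energy above the separated molecules at ωB97M-V/def2-TZVP//B3LYP-D3(BJ)/def2-SVP in the gas phase on the endo ortho path, 18.2 kcal/mol, is lower than that on the exo ortho path, 20.1 kcal/mol.

Within the meta pair, the barrier in electronic energy above the separated molecules at ωB97M-V/def2-TZVP//B3LYP-D3(BJ)/def2-SVP in the gas phase on the exo meta path, 19.2 kcal/mol, is higher than that on the endo meta path, 18.0 kcal/mol.

Over all four paths the computed values span a range of 2.1 kcal/mol between the lowest and the highest value of the barrier in electronic energy above the separated molecules at ωB97M-V/def2-TZVP//B3LYP-D3(BJ)/def2-SVP in the gas phase in the series.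

How do the products compare? The four reaction energies come out as follows, in rising order of the reaction energy in electronic energy between the separate, relaxed molecules of the two sides at ωB97M-V/def2-TZVP//B3LYP-D3(BJ)/def2-SVP in the gas phase: the endo meta path, -17.8 kcal/mol, and the endo ortho path, -17.3 kcal/mol, and the exo meta path, -16.8 kcal/mol, about the same; the exo ortho path, -15.5 kcal/mol.

For a look at the geometry's own level, the two endo paths again. Endo ortho has a barrier on the endo ortho path of 14.3 kcal/mol in electronic energy above the separated molecules at B3LYP-D3(BJ)/def2-SVP in the gas phase. Endo meta has a barrier on the endo meta path of 14.7 kcal/mol in electronic energy above the separated molecules at B3LYP-D3(BJ)/def2-SVP in the gas phase.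

That leaves the two endo paths side by side at the main level: the barrier in electronic energy above the separated molecules at ωB97M-V/def2-TZVP//B3LYP-D3(BJ)/def2-SVP in the gas phase of the endo meta path and that of the endo ortho path lie 0.2 kcal/mol apart, which counts as about the same.

Verdict from the calculation: the endo meta path and the endo ortho path lie too close to name a winner.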